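What can be trusted without any number is the drawing, and that is where to begin. One reactant is `C/[N:4]=[NH+:2]/[CH2-:8]`, a chain of three reacting atoms: a methylene end C8 with a formal negative charge, a central nitrogen N2 that bears a hydrogen and a formal positive charge, and a nitrogen N4 that bears a methyl group. The other reactant is `N/[CH:7]=[CH:3]\N`, an alkene in which C7 and C3 each bear one amino group and one hydrogen. The product is `C[N:4]1[CH:3](N)[CH:7](N)[CH2:8][NH:2]1`, a saturated ring of five atoms: N4, C3, C7, C8 and N2. In it the formal charges are gone, and the two amino groups sit on neighbouring ring carbons.

Which bonds must change to get there? C7-C8 forms, joining the methylene end to one alkene carbon. C3-N4 forms, joining the methylated nitrogen to the other alkene carbon. The double bond C3-C7 drops to a single bond, and the double bond N4-N2 drops to a single bond. The reacting atoms form a ring of five at the transition state.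

The drawing leaves several things open. How high is the climb? Where on the way does the transition state lie? Does one of the two new bonds run ahead of the other, or is there a halt between them? Each of these needs a number, and each number needs its conventions.

For the energies, barriers are counted from the complex of the two partners; unless something else is named they are given in electronic energy, in the gas phase, at B3LYP-D3(BJ)/def2-SVP. For the bonds, the bond orders are of Wiberg's kind, in the IAO basis and the charges are IAO charges.

The top of the path is the place to look at the two gaps that are closing, one between two carbons and one between carbon and nitrogen. The calculation finds that at 41% of the stretch of the path in which the bonds change the electronic energy at B3LYP-D3(BJ)/def2-SVP in the gas phase is 15.9 kcal/mol above the complex of the two partners, with C7-C8 at 2.27 Å (bond order 0.34), C3-N4 at 2.22 Å (0.33). As for its location, the transition state lies at 41% of the stretch of the path in which the bonds change, and judged by how far the bond changes have come, the transition state is early.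

What of the two new bonds against each other? The calculation finds that at the transition state, C7-C8 and C3-N4 are about equally far along. Is there a pause anywhere? The answer is that along the path the bonds change in one stage.

A sceptic asks next where each new bond reaches its midpoint. For the carbon-carbon contact, C7-C8 is half changed at 51% of the stretch of the path in which the bonds change; for the carbon-nitrogen contact, C3-N4 is half changed at 53% of that stretch.

Beyond the top, the thing to look at is again the same pair of distances, now with the energy on the product side of the summit. The calculation finds that at 77% of the stretch of the path in which the bonds change the electronic energy at B3LYP-D3(BJ)/def2-SVP in the gas phase is -3.4 kcal/mol above the complex of the two partners, with C7-C8 at 1.82 Å (bond order 0.81), C3-N4 at 1.90 Å (0.74).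

There remains the height itself, and whether it depends on the method used for the energy. On the geometry's own method the calculation gives a barrier of 15.9 kcal/mol in electronic energy above the complex of the two partners at B3LYP-D3(BJ)/def2-SVP in the gas phase. With the second method on the same geometries it gives a barrier of 16.1 kcal/mol in electronic energy above the complex of the two partners at ωB97M-V/def2-TZVP//B3LYP-D3(BJ)/def2-SVP in the gas phase.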